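`CO[C@H]1[C@H](C)[C@@H:8]2[CH:7]=[N:3][C@H:5]1[N:9]=[N:6]2`

Right, the structures. C5 and C8 are the two bridgehead carbons. The ring carbon next to C5 carries a methoxy group, and the ring carbon next to C8 carries a methyl group. Each bridgehead also holds one nitrogen of a nitrogen-nitrogen double bond: N9 on C5, N6 on C8. The third bridge is C7 and N3, drawn with a double bond between them. N3 is bonded to C5, and C7 to C8.

Here is the step: `CO[C@H]1[C@H](C)[C@@H:8]2[CH:7]=[N:3][C@H:5]1[N:9]=[N:6]2>>CO[C@H]1[C@H](C)[CH:8]=[CH:7][N:3]=[CH:5]1.[N:6]#[N:9]`. I compare the two sides. C8-N6 breaks. N9-C5 breaks. N6 and N9 leave as dinitrogen. C8-C7 rises to a double bond, C5-N3 rises to a double bond, N6-N9 rises to a triple bond, and N3-C7 drops to a single bond. A six-membered ring remains, with the methoxy and methyl groups still on it.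

As drawn, from left to right, this step is a retro-Diels-Alder loss of dinitrogen from the bridged adduct of an azine and an alkene or allene.

The saddle point and the minima on both sides were optimised at B3LYP-D3(BJ)/def2-SVP in the gas phase. Every other level here is a single point on those geometries. So I have two questions. How high is the barrier? How far does that number differ from level to level?

I fix the convention now: unless the sentence names something else, read every energy as electronic energy at B3LYP-D3(BJ)/def2-SVP in the gas phase and every barrier as measured from the reactant at its lowest located minimum. I begin with the geometry's own level. The calculation gives a 7.9 kcal/mol barrier above the reactant at its lowest located minimum, in electronic energy at B3LYP-D3(BJ)/def2-SVP in the gas phase. For the whole step, I have a reaction energy that comes to -29.9 kcal/mol between the separate, relaxed molecules of the two sides, in electronic energy at B3LYP-D3(BJ)/def2-SVP in the gas phase.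

Now the next basis set, B3LYP-D3(BJ)/def2-TZVP. That single point shows a 6.6 kcal/mol barrier above the reactant at its lowest located minimum, in electronic energy at B3LYP-D3(BJ)/def2-TZVP//B3LYP-D3(BJ)/def2-SVP in the gas phase. Across the step it has a reaction energy that comes to -35.4 kcal/mol between the separate, relaxed molecules of the two sides, in electronic energy at B3LYP-D3(BJ)/def2-TZVP//B3LYP-D3(BJ)/def2-SVP in the gas phase. Against the starting level, going from B3LYP-D3(BJ)/def2-SVP to B3LYP-D3(BJ)/def2-TZVP//B3LYP-D3(BJ)/def2-SVP, in electronic energy in the gas phase, lowers the barrier, counted from the reactant at its lowest located minimum, by 1.3 kcal/mol.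

I change to the other functional name on my list and take M06-2X/6-31G(d). Here the saddle point stands at a 10.0 kcal/mol barrier above the reactant at its lowest located minimum, in electronic energy at M06-2X/6-31G(d)//B3LYP-D3(BJ)/def2-SVP in the gas phase. The two sides are separated by a reaction energy that comes to -29.2 kcal/mol between the separate, relaxed molecules of the two sides, in electronic energy at M06-2X/6-31G(d)//B3LYP-D3(BJ)/def2-SVP in the gas phase. Against the starting level, going from B3LYP-D3(BJ)/def2-SVP to M06-2X/6-31G(d)//B3LYP-D3(BJ)/def2-SVP, in electronic energy in the gas phase, raises the barrier, counted from the reactant at its lowest located minimum, by 2.1 kcal/mol.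

One level remains: M06-2X/6-311+G(d,p). This single point yields a 9.6 kcal/mol barrier above the reactant at its lowest located minimum, in electronic energy at M06-2X/6-311+G(d,p)//B3LYP-D3(BJ)/def2-SVP in the gas phase. For the step as a whole, I write down a reaction energy that comes to -33.6 kcal/mol between the separate, relaxed molecules of the two sides, in electronic energy at M06-2X/6-311+G(d,p)//B3LYP-D3(BJ)/def2-SVP in the gas phase. Against the starting level, going from B3LYP-D3(BJ)/def2-SVP to M06-2X/6-311+G(d,p)//B3LYP-D3(BJ)/def2-SVP, in electronic energy in the gas phase, raises the barrier, counted from the reactant at its lowest located minimum, by 1.7 kcal/mol.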